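We start from the drawing: `C(OC)(/C=C/c1cc[cH:2][c:5]([N:8]([C:4](=[O:7])[CH:3]2[CH2:6]CCCC2)[CH2:1]c2ccc(c(c2)C#N)-c2ccc(cc2)N(C)C)c1F)=O`. At one end sits a methyl ester, whose carbonyl carbon carries an alkene, and that alkene runs into a benzene ring. Walking round this ring we pass the carbon bearing fluorine and arrive at C5, with C2 on its other flank. C5 holds N8, and here the molecule branches. One branch leaves N8 through the methylene C1 to a second benzene ring. That ring bears a nitrile and, on the neighbouring carbon, a third aryl ring that ends in a dimethylamino group. The remaining bond of N8 goes to the carbonyl carbon C4, which holds O7 and C3. C3 belongs to a cyclohexane ring, and C6 is one of its ring neighbours. No bond forms or breaks: this is a rotation around the carbon-nitrogen bond of an N-aryl amide. C4-N8 is our axis, with O7 and C3 on one end and C1 and C5 on the other. Both energies and geometries stem from the neural network potential OrbMol v2.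

The drawing leaves us several questions. Which of C1 and C5 stands on the side of O7, and does that change? How far does N8 fold at the top? Does the ring on C5 hold its angle to the amide? What does the cyclohexane do? What does the passage cost?

We take the sides first. At the outset C1 stands on the side of O7, and at the finish C5 does. The torsion O7-C4-N8-C1 is about 0° at the outset, 71° at the top and about 175° at the finish. The torsion angle O7-C4-N8-C5 moves from about -160° at the outset to -66° at the top and to about -5° at the finish. At the top C1 and C5 straddle the carbonyl plane and lean toward O7.

Now we read the bonds on the axis and around it. C4-N8 goes from 1.38 Å through 1.45 Å at the top to 1.38 Å. C4-O7 goes from 1.22 Å at the outset to 1.20 Å at the top and to 1.22 Å at the finish. The sum of the three bond angles at N8 goes from 358° at the outset to about 345° at the top and to 360° at the finish. The twist about C5-N8 (zero when flat) goes from about 90° at the outset to about 75° at the top and to about 80° at the finish.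

The cyclohexane joins in. C4-C3 turns as well on the way. At the outset the torsion N8-C4-C3-C6 is about -90°, at the top 174°, at the finish about 165°.

Now we write the energies on the board. Counting starts at the starting minimum, in gas-phase electronic energy, except where stated. The climb takes a 14.0 kcal/mol barrier in electronic energy. The path was followed from a single starting conformer. Beside it we write down a free energy barrier of 13.1 kcal/mol at 298 K and one atmosphere (Grimme's treatment of low modes). OrbMol v2 was built to copy ωB97M-V in def2-TZVPD. The second minimum sits 1.7 kcal/mol above the first in electronic energy. In free energy at 298 K, end minus start is 0.5 kcal/mol. We also read a barrier of 12.3 kcal/mol in electronic energy for the way back. Just one of the two paths over the top was computed.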